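What exactly changes, bond by bond, when nitrous oxide meets this alkyne?

Take the drawing, `[N-:8]=[N+:7]=[O:6].FC(F)C[C:1]#[CH:5]>>FC(F)C[c:1]1[o:6][n:7][n:8][cH:5]1`, and look at what sits on the reacting atoms. As drawn, from left to right, this step is a 1,3-dipolar cycloaddition of nitrous oxide to an alkyne. On the left stand two molecules. Nitrous oxide is a chain of three atoms, O6, N7 and N8, with a formal positive charge on N7 and a formal negative charge on N8. The alkyne has its triple bond between C1 and C5. C5 is the terminal carbon and bears a hydrogen; C1 bears a difluoroethyl group, joined through its methylene end, whose other carbon carries both fluorines. On the right stands one molecule, a neutral five-membered ring that holds those five atoms. The new bonds are O6-C1, from the oxygen end of nitrous oxide to the substituted alkyne carbon, and N8-C5, from the nitrogen end to the terminal carbon. The triple bond C1-C5 is gone, and the double bonds drawn at O6-N7 and N7-N8 have become ring bonds.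

A single level serves throughout, B3LYP-D3(BJ)/def2-SVP in the gas phase, for geometries and harmonic frequencies too; each reaction energy is the difference between the separate, relaxed molecules of the two sides: what the product side has, less what the reactant side has; in this class two molecules become one; free energies are for ideal gases at 298.15 K, each species at 1 atm; the entropy term of a correction is minus that temperature times the change of entropy, so a loss of entropy gives it a plus sign. The electronic reaction energy of this step, -45.7 kcal/mol, becomes -31.0 kcal/mol in free energy: the correction amounts to +14.7 kcal/mol. Two molecules end as one, so free motion has turned into vibration: the entropy term alone comes to +12.4 kcal/mol; the remaining +2.3 kcal/mol of the correction comes from zero-point energy and thermal enthalpy. Across all classes, over 30,148 computed steps in which two molecules become one (none larger than 28 non-hydrogen atoms), the corrections centre on a median of +18.1 kcal/mol, with four in five between +16.0 kcal/mol and +19.8 kcal/mol; for a step whose class is not counted, that gives the rule by the count of molecules: electronic reaction energy plus 18.1 kcal/mol, margin 2.1 kcal/mol. That margin comes from the classes counted, most of them cycloadditions, and does not hold for every class: many steps that join two molecules add only about 15 kcal/mol. +15.0 kcal/mol is the median correction of 119 counted steps of this one class; four in five of them lie from +14.5 kcal/mol to +16.3 kcal/mol; this step's own correction lies inside that range. To estimate the reaction energy in free energy of a further step of this class, add 15.0 kcal/mol to its electronic reaction energy and allow a margin of 1.3 kcal/mol (how far that range reaches from its median: at least four in five of the counted steps stay within that margin); it is the correction's spread that the margin measures: how accurate the reaction energy is at this level is another matter. Here the rule by the count of molecules yields -27.6 kcal/mol and the calculation -31.0 kcal/mol: a gap of 3.4 kcal/mol, outside that rule's margin of 2.1 kcal/mol. By the class's median, -45.7 kcal/mol plus 15.0 kcal/mol, the estimate for this step is -30.7 kcal/mol: a gap of 0.3 kcal/mol to the computed -31.0 kcal/mol, inside the class's margin of 1.3 kcal/mol; on this step the class's rule is the closer of the two.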